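How high is the barrier of the step `C[Se:5]C1CCCC1.FC(F)(F)[C:8](=[O:9])[O:3][OH:4]>>C[Se@:5](C1CCCC1)=[O:4].FC(F)(F)[C:8]([OH:9])=[O:3]` at each level of theory applied to it, and how far does each value lie from the value at the level of the geometry?

Four drawn bonds have to change: Se5-O4 forms, H4-O9 forms, O4-H4 breaks and O4-O3 breaks. In the same step O3-C8 rises to a double bond and C8-O9 drops to a single bond. The step drawn here, read from left to right, is an oxidation of a selenide to the selenoxide by a peracid. Se5 carries a methyl group and a five-membered carbon ring. C8 carries the trifluoromethyl group. Reading the drawing forward, O4 passes from O3 to Se5, while H4 passes from O4 to O9, and the peracid ends as a carboxylic acid.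

The saddle point and the minima on both sides were optimised at B3LYP-D3(BJ)/def2-SVP, and every other level here is a single point on those geometries. Three questions stand open. How high is the saddle point at the level of the geometry? What do the single points give for it? And what is the energy of the whole step at each level?

Unless something else is named, barriers are counted from the complex of the two partners and given in electronic energy, in the gas phase, at B3LYP-D3(BJ)/def2-SVP. For the saddle point, the calculation arrives at a barrier that comes to 6.2 kcal/mol above the complex of the two partners, in electronic energy at B3LYP-D3(BJ)/def2-SVP in the gas phase. On those geometries, the second functional with the original basis set yields a barrier that comes to 8.4 kcal/mol above the complex of the two partners, in electronic energy at PBE0-D3(BJ)/def2-SVP//B3LYP-D3(BJ)/def2-SVP in the gas phase. On the same geometries, that functional with the second basis set yields a barrier that comes to 6.6 kcal/mol above the complex of the two partners, in electronic energy at PBE0-D3(BJ)/def2-TZVP//B3LYP-D3(BJ)/def2-SVP in the gas phase.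

Now the reaction energies. The optimised minima come out with a reaction energy that comes to -45.8 kcal/mol between the minima at the two ends of the path, in electronic energy at B3LYP-D3(BJ)/def2-SVP in the gas phase. On those geometries, the second functional brings a reaction energy that comes to -46.2 kcal/mol between the minima at the two ends of the path, in electronic energy at PBE0-D3(BJ)/def2-SVP//B3LYP-D3(BJ)/def2-SVP in the gas phase. On the same geometries, the second basis set brings a reaction energy that comes to -50.0 kcal/mol between the minima at the two ends of the path, in electronic energy at PBE0-D3(BJ)/def2-TZVP//B3LYP-D3(BJ)/def2-SVP in the gas phase.

What remains is the distance of each single-point barrier from the barrier at the level of the geometry, in the same order. For the change of functional, from B3LYP-D3(BJ)/def2-SVP to PBE0-D3(BJ)/def2-SVP//B3LYP-D3(BJ)/def2-SVP the barrier, counted from the complex of the two partners, rises by 2.2 kcal/mol; both barriers are in electronic energy in the gas phase. With the basis set changed as well, from B3LYP-D3(BJ)/def2-SVP to PBE0-D3(BJ)/def2-TZVP//B3LYP-D3(BJ)/def2-SVP the barrier, counted from the complex of the two partners, moves by 0.4 kcal/mol: the two values count as about the same; both barriers are in electronic energy in the gas phase.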